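`COC[C:9]1([C:4](=O)[N:1]=[N+:8]=[N-:7])CC1>>COC[C:9]1([N:1]=[C:4]=O)CC1.[N:8]#[N:7]`

`N#Cc1ccc([C:9]2([C:4](=O)[N:1]=[N+:8]=[N-:7])CC2)cc1>>N#Cc1ccc([C:9]2([N:1]=[C:4]=O)CC2)cc1.[N:8]#[N:7]`

As drawn, from left to right, either reaction is a Curtius rearrangement.

The methoxymethyl member and the 4-cyanophenyl member share everything that reacts: each is an acyl azide built on a cyclopropane. In both, the ring carbon C9 bears the carbonyl carbon C4, and C4 holds its oxygen and the azide chain N1, N8, N7, with N1 bonded to C4 and N7 terminal. N8 carries the formal positive charge of the chain and N7 the formal negative one. One bond forms and two break, alike in both reactions: C9-N1 forms, C9-C4 breaks and N1-N8 breaks. C4-N1 rises to a double bond.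

The one group that is changed stands on C9. In the methoxymethyl member, a methylene carbon is bonded to C9 and carries an ether oxygen with a methyl group. In the 4-cyanophenyl member, a benzene ring is bonded to C9 through one ring carbon, and a cyano group stands opposite that carbon on the ring. C9 gains one bond and loses one, so the changed group sits directly on a reacting atom.

Each member gives an isocyanate, with the unit of N1, C4 and oxygen on C9, beside the intact cyclopropane ring and the changed group. The other product is dinitrogen, formed from N8 and N7 and drawn with a triple bond.

At 1.0 kcal/mol or less a gap counts as too close to call; one set of geometries, from B3LYP-D3(BJ)/def2-SVP, serves both kinds of energy, and the harmonic frequencies come from there too; every barrier below is computed at B3LYP-D3(BJ)/def2-SVP in the gas phase; a barrier means, for both members, the height above the reactant at its lowest located minimum; a free energy here means 298.15 K and an ideal gas at 1 atm for every molecule.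

In electronic energy the calculation gives 41.2 kcal/mol for the methoxymethyl member and 38.3 kcal/mol for the 4-cyanophenyl member, a gap of 2.9 kcal/mol with the 4-cyanophenyl member as the lower.

In free energy one finds a barrier of 37.4 kcal/mol for the methoxymethyl member and of 34.6 kcal/mol for the 4-cyanophenyl member; the gap is 2.8 kcal/mol, and the lower barrier is the 4-cyanophenyl member's.

From electronic energy to free energy the methoxymethyl member's barrier moves by -3.8 kcal/mol and the 4-cyanophenyl member's by -3.7 kcal/mol; the 4-cyanophenyl member's barrier less the methoxymethyl member's makes a gap of -2.9 kcal/mol before the change and of -2.8 kcal/mol after, a move of 0.1 kcal/mol.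

Taking the counted pairs of the class together, 297 pairs of 203 reactions, the same change of the kind of energy moves a barrier by 3.7 kcal/mol in the median and a pair's gap by 0.4 kcal/mol, sizes without sign; eight of ten gaps move by 0.6 kcal/mol or less; among the 146 pairs with a called gap in electronic energy the order is the same in free energy for 126, the other way round for none and too close to call for 20; this pair is among those counted.

For a further pair of this class, carry the gap over from electronic energy to free energy unchanged and allow 0.6 kcal/mol, which covers eight cases of ten; a barrier by itself moves by 3.7 kcal/mol in the median, at least twice as far as a gap (0.4 kcal/mol); these numbers leave aside how near the harmonic treatment comes to the truth.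

For this pair the gap's move is 0.1 kcal/mol: within the 0.6 kcal/mol that covers eight cases of ten; the 4-cyanophenyl member has the lower barrier in electronic energy and in free energy alike: the order holds.

How often such an estimate holds was counted on some computed cases of the class; for further cases it may hold less often.

Outside that comparison, on the same geometries, the more reliable ωB97M-V/def2-TZVP gives electronic barriers of 32.3 kcal/mol for the methoxymethyl member and 30.4 kcal/mol for the 4-cyanophenyl member.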